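Two partners meet in this step, and the drawing says what stands on each reacting atom: `CC(=O)[C:1]#[N+:6][O-:2].CO/[CH:7]=[CH:3]/C=O>>CO[C@H:7]1[O:2][N:6]=[C:1](C(C)=O)[C@@H:3]1C=O`. In the first partner C1 carries an acetyl group and is triply bonded to N6, and N6 carries O2; N6 has a formal positive charge and O2 a formal negative one. In the second partner C3 and C7 are joined by a double bond. C7 carries a methoxy group and a hydrogen, C3 carries a formyl group and a hydrogen, and the two groups stand on opposite sides of that double bond.

Which atoms end up linked? The product has C1 bonded to C3 and O2 bonded to C7. The oxygen end of the first partner thus lands on the carbon with the methoxy group, and its carbon end lands on the carbon with the formyl group. C7 therefore holds two oxygens in the product: the one of the methoxy group, and O2.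

What comes out of it? Walking round the product gives C7, O2, N6, C1, C3 and back to C7: a ring of five atoms, with the acetyl group on C1, the formyl group on C3 and the methoxy group on C7. Every atom of both partners is present in this ring compound, and the formal charges are gone. C3 and C7 are drawn as stereocentres.

How does the calculation get there? C1-C3 and O2-C7 form in the same step, and at the saddle point the reacting atoms C1, N6, O2, C7 and C3 make a ring of five atoms. That saddle point lies between the complex of the two partners and the product.

How high is it?

No structure was relaxed in a solvent: each number there rests on single points at the gas-phase geometries and is set against the gas phase; energies are electronic, at B3LYP-D3(BJ)/def2-SVP, the barrier counted from the complex of the two partners; 0.5 kcal/mol or less counts as about the same. The calculation gives this cycloaddition a barrier of 14.0 kcal/mol in the gas phase.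

With the conductor-like model, acetonitrile lowers the barrier by 0.7 kcal/mol; toluene lowers it by 0.4 kcal/mol: the second counts as about the same as in the gas phase. With SMD, acetonitrile lowers the barrier by 0.7 kcal/mol; toluene raises it by 0.2 kcal/mol: the second counts as about the same as in the gas phase. For toluene SMD leaves the barrier 0.6 kcal/mol above the conductor-like model's, the larger of the two gaps between the models.

By charge is meant the IAO charge. The labelled atoms are C1, N6 and O2 of the first partner and C3 and C7 of the second: C1-C3 and O2-C7 form, C1-N6 drops to a double bond, and C3-C7 drops to a single bond. At the transition state the labelled atoms bear 0.18 e less charge, signs aside, than at the reactant end of the path. In every 100 steps computed alike whose labelled atoms bear over 0.10 e less charge, signs aside, at the transition state, acetonitrile in the conductor-like model lowers the barrier in 31, raises it in 34 and leaves it about the same in 35: this step belongs to the 31 with the lower barrier; in SMD acetonitrile lowers this step's barrier.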